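How high is the barrier when the alkene on this rhodium centre takes up a hydrogen atom from the metal? The drawing gives the step from start to end: `[RhH2+:4]<-1<-2(<-[CH2:7]=[CH:2]2C([O:1]C[C@@H](CNC(C)(C)C)[OH:9])(C)C)(<-[P:5](C)(CCC[P:6]1(C)C)C)<-[OH:8]C>>[RhH+:4]<-1([C@H:2](C(C)(C)[O:1]C[C@@H](CNC(C)(C)C)[OH:9])[CH3:7])(<-[OH:8]C)<-[P:5](C)(C)CCC[P:6]1(C)C` An arrow marks a ligand atom that lends electrons to the metal, and neighbouring carbons with arrows are held side-on as one unit. Behind both geometries and energies stands a neural network potential named OrbMol v2. In the starting complex Rh4 bears bis(dimethylphosphino)propane and methanol. Also on the metal sits the alkene C2-C7, whose inner carbon C2 bears a carbon with methyl groups; that carbon leads through the ether oxygen O1 to a chain carrying the hydroxyl oxygen O9 and a tert-butylamino group. Beside H4, Rh4 holds a further hydrogen, which stays in place through the step. The drawing shows an insertion of an alkene into one rhodium-hydrogen bond of a cationic dihydride. The whole is a singly charged cation, treated without a counterion. The atoms in motion are H4 and the alkene carbons C2 and C7, while the chain and the phosphorus ligand stay attached.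

Does the alkene have to turn before H4 can move? The alkene starts lined up with the bond from Rh4 to H4, so no turn is in the barrier. What does the end hold beyond the drawn bonds? At the end H4 and C7 are held by Rh4 in an agostic contact, which the drawing leaves out. Does the methanol, with its hydroxyl hydrogen H8, stay in reach of the side chain? The distance H8···O1 keeps the value 2.0 Å from start to end. The distance H8···O9 is 2.1 Å at all three points.

The shape at the three points comes next. C7-H4 forms while Rh4-H4 and Rh4-C7 turn into an agostic contact. Rh4-H4 measures 1.62 Å at the transition state, against 1.58 Å in the first minimum and 1.83 Å in the second minimum. Rh4-C7 runs from 2.29 Å in the first minimum to 2.25 Å in the transition state and to 2.31 Å in the second minimum. In the second minimum C7-H4 reads 1.20 Å. The saddle-point length of C7-H4 is left out, as the method fixes it less well. C2-C7 moves from 1.37 Å in the first minimum to 1.42 Å in the transition state and to 1.49 Å in the second minimum. Rh4-C2 is 2.16 Å at the saddle point and 2.08 Å in the second minimum. In the first minimum Rh4-P5 is 2.37 Å, at the transition state 2.32 Å, in the second minimum 2.23 Å. At the saddle point Rh4-P6 comes to 2.29 Å; it is 2.25 Å in the first minimum and 2.34 Å in the second minimum.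

The energies remain. OrbMol v2 aims to copy ωB97M-V/def2-TZVPD; a small network trained at this level on similar steps corrected its electronic energies. The electronic energies hold no zero-point energy, while a hydrogen moves in this step. Numbers mean gas-phase electronic energy, counted from the first minimum. The path crosses a saddle point 3.4 kcal/mol above the start. One initial conformer underlies the barrier. Forms with the ligands rearranged were not computed. The step ends 1.1 kcal/mol below its start. The same profile contains an activation barrier of 4.5 kcal/mol for the way back.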